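The question is which bonds are new and which are gone in the step `c1coc(N=[C:6]=[N:1]c2ccco2)c1.[O:7]=[CH:3][OH:2]>>c1coc(/N=[C:6](/[NH:1]c2ccco2)[O:7][CH:3]=[O:2])c1`, and what sits at the reacting atoms. Each nitrogen of the carbodiimide `[C:6](=Nc1ccco1)=[N:1]c1ccco1` carries a furan ring, bound through the ring carbon next to the ring oxygen, and C6, the carbon between the two nitrogens, carries neither a hydrogen nor a carbon group. The other reactant, `[O:7]=[CH:3][OH:2]`, is formic acid: C3 carries one hydrogen, the doubly bound O7 and the hydroxyl oxygen O2, and O2 holds H2. As drawn, from left to right, this step is an addition of a carboxylic acid to a carbodiimide over a ring of six, giving the O-acylisourea. The product `[O:2]=[CH:3][O:7]/[C:6](=N\c1ccco1)[NH:1]c1ccco1` holds every atom of both reactants in one molecule, and no atom on either side carries a formal charge. Two bonds form, N1-H2 and C6-O7, and one bond breaks, O2-H2. H2 passes from O2 to N1. The new bond C6-O7 joins the acid to the carbodiimide carbon through the oxygen that was doubly bound to C3. N1-C6 drops to a single bond. O7-C3 also drops to a single bond, and C3-O2 rises to a double bond. C3, still carrying its hydrogen, is now a formyl carbon on O7, and O7 stands between C3 and C6. C6 has three neighbours in the product: N1, O7 and the second nitrogen, to which it is doubly bound. One furan ring stands on N1, which also holds the former H2; the other stands on the nitrogen doubly bound to C6. The geometries come from B3LYP-D3(BJ)/def2-SVP and stay the same at both levels; each reaction energy is taken between the separate, relaxed molecules of the two sides; all energies are electronic energies in the gas phase. For this step the calculation gives a reaction energy of -19.2 kcal/mol at B3LYP-D3(BJ)/def2-SVP and of -12.4 kcal/mol at B3LYP-D3(BJ)/def2-TZVP: the reaction energy shifts by +6.8 kcal/mol. In this class, with 71 steps counted, the shift has a median of +6.5 kcal/mol, eight of ten from +6.1 kcal/mol to +7.3 kcal/mol; this step, one of those counted, lies inside that span. For a further step of this class, the class's rule gives that step's reaction energy at B3LYP-D3(BJ)/def2-TZVP as the one at B3LYP-D3(BJ)/def2-SVP plus 6.5 kcal/mol; 0.8 kcal/mol is the margin (how far that span reaches from its median); the margin tells how well the one level can stand in for the other in this class, not how accurate either is. For this step the rule yields -19.2 kcal/mol plus 6.5 kcal/mol, that is -12.7 kcal/mol; the value computed at B3LYP-D3(BJ)/def2-TZVP is -12.4 kcal/mol, 0.3 kcal/mol away, inside the margin; without the median shift the two values lie 6.8 kcal/mol apart.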